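The bonds that have to be made and broken in `C=[CH:1][O:5][NH:3][CH2:4]C>>C/[CH:4]=[NH+:3]\[O-:5].C=[CH2:1]` can be read from the labels. C1-H4 forms, C4-H4 breaks and C1-O5 breaks, while C4-N3 rises to a double bond. H4 thus travels from C4 to C1. On the left, one chain runs from the carbon-carbon double bond through C1, O5 and N3 to C4, which carries a methyl group and H4. On the right stand two molecules: ethene, which now holds C1 and H4, and a fragment in which N3 bears a formal positive charge and O5 a formal negative charge. N3 and O5 stay bonded to each other. At the saddle point C1, H4, C4, N3 and O5 form a ring of five atoms. This saddle point and the minima on both sides were optimised at B3LYP-D3(BJ)/def2-SVP in the gas phase; every other level below is a single point on those structures. How high does the saddle point stand above the reactant end of the path? How far apart do the two ends of the path lie in energy? And by how much does each answer differ from one level to the next? What follows is electronic energy at B3LYP-D3(BJ)/def2-SVP in the gas phase wherever nothing else is named, with each barrier counted from the minimum at the reactant end of the path. The calculation gives this step a 58.1 kcal/mol barrier in electronic energy above the minimum at the reactant end of the path at B3LYP-D3(BJ)/def2-SVP in the gas phase. Its two ends are separated by a reaction energy of 8.9 kcal/mol in electronic energy between the minima at the two ends of the path at B3LYP-D3(BJ)/def2-SVP in the gas phase. Next comes B3LYP/def2-SVP, the same basis set with the dispersion term removed. Single points on the optimised structures yield a 58.8 kcal/mol barrier in electronic energy above the minimum at the reactant end of the path at B3LYP/def2-SVP//B3LYP-D3(BJ)/def2-SVP in the gas phase. The whole step comes with a reaction energy of 8.1 kcal/mol in electronic energy between the minima at the two ends of the path at B3LYP/def2-SVP//B3LYP-D3(BJ)/def2-SVP in the gas phase. At B3LYP-D3(BJ)/def2-SVP, in electronic energy, the D3(BJ) dispersion term moves the barrier, counted from the minimum at the reactant end of the path, by 0.8 kcal/mol, which counts as about the same. Finally, on the very structures of the optimisation, the saddle point carries a 66.4 kcal/mol barrier in electronic energy above the minimum at the reactant end of the path at ωB97M-V/def2-TZVP//B3LYP-D3(BJ)/def2-SVP in the gas phase. The step as a whole comes with a reaction energy of 12.3 kcal/mol in electronic energy between the minima at the two ends of the path at ωB97M-V/def2-TZVP//B3LYP-D3(BJ)/def2-SVP in the gas phase. Set against B3LYP-D3(BJ)/def2-SVP, ωB97M-V/def2-TZVP//B3LYP-D3(BJ)/def2-SVP raises the barrier, counted from the minimum at the reactant end of the path, by 8.3 kcal/mol, both in electronic energy in the gas phase.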